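`O=[C:1]1[CH2:7][C@H:9](c2ccncc2)[O:6]1>>O=[C:1]=[O:6].c1cc([CH:9]=[CH2:7])ccn1`

`CC(=O)c1ccc([C@H:9]2[CH2:7][C:1](=O)[O:6]2)cc1>>CC(=O)c1ccc([CH:9]=[CH2:7])cc1.O=[C:1]=[O:6]`

Read from left to right, both reactions drawn here are of one class: each is a loss of carbon dioxide from a beta-lactone ([2+2] cycloreversion to an alkene).

A single group separates the two structures: the substituent on C9 is 4-pyridyl in the 4-pyridyl member and 4-acetylphenyl in the 4-acetylphenyl member. Each reactant is a beta-lactone, a four-membered ring that contains an ester group. Its ring atoms are the carbonyl carbon C1, the methylene carbon C7, the ring carbon C9, which carries one hydrogen, and the ring oxygen O6. The same changes are drawn in both reactions. The bonds C7-C1 and C9-O6 break, and no bond forms between atoms that were apart. C7-C9 rises to a double bond, and O6-C1 rises to a double bond. The changed group is bonded directly to C9, a reacting atom that loses a bond. Within that group, the ring nitrogen of the 4-pyridyl member occupies the position opposite the carbon bonded to C9; in the 4-acetylphenyl member, that position is a ring carbon bearing the acetyl group. The products are carbon dioxide, built from C1, O6 and the carbonyl oxygen, and an alkene, with C7 as its terminal methylene and C9 bearing the unchanged aryl group.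

Either member's barrier starts from the reactant at its lowest located minimum; one set of geometries, from B3LYP-D3(BJ)/def2-SVP, serves both kinds of energy, and the harmonic frequencies come from there too; a gap is called only where it is larger than 1.0 kcal/mol; the level B3LYP-D3(BJ)/def2-SVP and the gas phase apply to every barrier here; for the free energies every molecule counts as an ideal gas at 1 atm and 298.15 K. The barriers in electronic energy are 35.2 kcal/mol for the 4-pyridyl member and 33.3 kcal/mol for the 4-acetylphenyl member: the two lie 1.9 kcal/mol apart, and the 4-acetylphenyl member has the lower barrier. In free energy one finds a barrier of 32.1 kcal/mol for the 4-pyridyl member and of 30.3 kcal/mol for the 4-acetylphenyl member, a gap of 1.8 kcal/mol with the 4-acetylphenyl member as the lower. From electronic energy to free energy the 4-pyridyl member's barrier moves by -3.1 kcal/mol and the 4-acetylphenyl member's by -3.0 kcal/mol; with its sign, as the 4-acetylphenyl member's barrier less the 4-pyridyl member's, the gap reads -1.9 kcal/mol and then -1.8 kcal/mol: a move of 0.1 kcal/mol. Over 196 counted pairs, made of 106 reactions of this class, a single barrier moves by a median of 3.1 kcal/mol, the gap of a pair by a median of 0.3 kcal/mol, signs left aside; eight of ten gaps stay within 0.7 kcal/mol; where the gap is called in electronic energy, in 151 pairs, the order holds in free energy in 142, turns in none and is too close to call in 9; this pair is one of those counted. Should a further pair of this class come up, what the gap is in electronic energy serves as the estimate in free energy, and eight of ten stay within 0.7 kcal/mol of that; the barriers themselves move at least twice as far: 3.1 kcal/mol in the median against 0.3 kcal/mol; these numbers leave aside how near the harmonic treatment comes to the truth. This pair's gap moves by 0.1 kcal/mol, within the allowance of 0.7 kcal/mol; the pair's order holds: the 4-acetylphenyl member has the lower barrier in electronic energy and in free energy.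

How often such an estimate holds was counted on some computed cases of the class; for further cases it may hold less often.

The electronic barriers are better taken from ωB97M-V/def2-TZVP, which on the same geometries gives 42.0 kcal/mol for the 4-pyridyl member and 40.3 kcal/mol for the 4-acetylphenyl member.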